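Hydrogen is the one substituent on the two ends of the nitrile imine, and a trimethylsilyl group sits on one carbon of the alkyne, in `[CH:3]#[N+:4][NH-:9].C[Si](C)(C)[C:5]#[CH:7]>>C[Si](C)(C)[c:5]1[cH:3][n:4][nH:9][cH:7]1`. The step drawn here, read from left to right, is a 1,3-dipolar cycloaddition of a nitrile imine to an alkyne.

The nitrile imine `[CH:3]#[N+:4][NH-:9]` is a chain of three heavy atoms: C3, N4 and N9. C3 is a terminal carbon bearing one hydrogen, and a triple bond joins it to N4. N4 carries the formal positive charge and bears no hydrogen. N9 is joined to N4 by a single bond, carries the formal negative charge and bears one hydrogen.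

In the alkyne `[CH:7]#[C:5][Si](C)(C)C`, a triple bond joins C5 and C7. C5 bears the silicon of the trimethylsilyl group, with its three methyl groups, and C7 is the terminal carbon, with one hydrogen. Neither molecule contains a ring.

The two ends of the chain meet the two alkyne carbons: C3 joins the silylated carbon C5, and N9 joins the terminal carbon C7. So two bonds form, C3-C5 and N9-C7, and the drawing shows no bond breaking. C3-N4 and C5-C7, both triple as drawn, end up as bonds within a ring.

What is new in the product `C[Si](C)(C)[c:5]1[cH:3][n:4][nH:9][cH:7]1` is a five-membered pyrazole ring, closed by those two new bonds. The trimethylsilyl group stays on C5, now a ring carbon, while C3, C7 and N9 each keep their hydrogen. The formal charges of the nitrile imine are gone from the drawing.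

Electronic energies in the gas phase, barriers from the separated molecules; both levels on geometries from B3LYP-D3(BJ)/def2-SVP. +3.1 kcal/mol: by so much this step's barrier moves from B3LYP-D3(BJ)/def2-SVP, 4.6 kcal/mol, to ωB97M-V/def2-TZVP, 7.7 kcal/mol. For that change the class's median is +3.5 kcal/mol over 103 steps computed alike; eight of ten lie between +2.6 kcal/mol and +4.8 kcal/mol; this step lies inside that span. A next step of this class computed alike: its barrier at B3LYP-D3(BJ)/def2-SVP plus the class's median, give or take 1.3 kcal/mol, is what to expect at ωB97M-V/def2-TZVP: it held in eight of ten or more of these steps. For this step too the sum came within the allowance: 8.1 kcal/mol, 0.4 kcal/mol from its barrier at ωB97M-V/def2-TZVP; without the median added the miss is 3.1 kcal/mol; this step is itself among the 103 steps counted.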